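`O[CH:7]=[O:1].O=[CH:4][OH:5]`

Looking at this as a synthetic chemist, I see two molecules of formic acid, `O=CO`, and nothing else in the flask of the model. Each carbon carries one hydrogen, one hydroxyl group and one carbonyl oxygen. In one molecule, C4 holds H4 and its neighbour O5 holds H5, and losing both hydrogens leaves `O=[C:4]=[O:5]`. In the other molecule, the carbonyl pair C7 and O1 takes them up, giving `O[CH2:7][OH:1]`, with two hydroxyl groups on one carbon.

So H4-C4 and O5-H5 break, while C7-H4 and O1-H5 form. C4-O5 rises to a double bond, and C7-O1 drops to a single bond. At the transition state the reacting atoms form a ring of six atoms.

The saddle point and the minima on both sides were optimised at B3LYP-D3(BJ)/def2-SVP in the gas phase. Every other level here is a single point on those structures. When I read a barrier in a paper, I look for the level beside it. How high is the barrier for this transfer of two hydrogens, and how far apart do the levels put it? Energies are given in electronic energy at B3LYP-D3(BJ)/def2-SVP in the gas phase, unless something else is named, and a barrier is counted from the separated molecules.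

The calculation gives this step a 29.2 kcal/mol barrier in electronic energy above the separated molecules at B3LYP-D3(BJ)/def2-SVP in the gas phase. The first single point returns a 32.1 kcal/mol barrier in electronic energy above the separated molecules at B3LYP/def2-SVP//B3LYP-D3(BJ)/def2-SVP in the gas phase. The second single point brings a 39.1 kcal/mol barrier in electronic energy above the separated molecules at ωB97M-V/def2-TZVP//B3LYP-D3(BJ)/def2-SVP in the gas phase.

Now the two ends of the step: the pair of acid molecules on one side, the diol and carbon dioxide on the other. What does the reaction energy come to at each level? Taking the levels in the same order, the first entry is a reaction energy in electronic energy between the separate, relaxed molecules of the two sides at B3LYP-D3(BJ)/def2-SVP in the gas phase that comes to -4.2 kcal/mol. Next comes a reaction energy in electronic energy between the separate, relaxed molecules of the two sides at B3LYP/def2-SVP//B3LYP-D3(BJ)/def2-SVP in the gas phase that comes to -4.2 kcal/mol. The third entry is a reaction energy in electronic energy between the separate, relaxed molecules of the two sides at ωB97M-V/def2-TZVP//B3LYP-D3(BJ)/def2-SVP in the gas phase that comes to -6.6 kcal/mol.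

Back to the barrier, and to what separates each single point from the geometry's own level. Going from B3LYP-D3(BJ)/def2-SVP to B3LYP/def2-SVP//B3LYP-D3(BJ)/def2-SVP, in electronic energy in the gas phase, raises the barrier, counted from the separated molecules, by 2.9 kcal/mol. For the remaining level, going from B3LYP-D3(BJ)/def2-SVP to ωB97M-V/def2-TZVP//B3LYP-D3(BJ)/def2-SVP, in electronic energy in the gas phase, raises the barrier, counted from the separated molecules, by 9.9 kcal/mol.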